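`COC(=O)[C@H:1](C)[C:2](=O)[N:5]=[N+:9]=[N-:6]>>COC(=O)[C@H:1](C)[N:5]=[C:2]=O.[N:9]#[N:6]`

`COC(=O)C[C@H:1](C)[C:2](=O)[N:5]=[N+:9]=[N-:6]>>COC(=O)C[C@H:1](C)[N:5]=[C:2]=O.[N:9]#[N:6]`

Taken from left to right as drawn, the one reaction is a Curtius rearrangement and so is the other.

Single change between the two: the methoxycarbonyl member has the ester group straight on C1, and the (methoxycarbonyl)methyl member has a methylene standing between C1 and that ester group. Left-hand side, each member: one molecule, an acyl azide, with C1 bonded to the carbonyl carbon C2, and C2 bonded to N5 of the azide chain N5, N9, N6. Right-hand side, each member: two molecules, an isocyanate and dinitrogen. In the isocyanate, C1 carries N5, and N5 is bonded to C2. The dinitrogen is N9 and N6.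

Bond changes, the same for both members: C1-N5 is a new bond on the right-hand side. C1-C2 is gone, and N5-N9 is gone. C2-N5 is single on the left-hand side and double on the right-hand side. N9-N6 is double on the left-hand side and triple on the right-hand side.

Where the changed group sits: on C1, on both sides of both members, and C1 is an atom whose bonds change. In the methoxycarbonyl member the ester carbon is itself the neighbour of C1. In the (methoxycarbonyl)methyl member the methylene carbon is that neighbour, and the ester carbon stands two bonds from C1.

The four numbers rest on the structures optimised in the gas phase; the reaction energies compared are electronic ones, from the single level B3LYP-D3(BJ)/def2-SVP; reaction energies are ranked with their signs, the more negative being the lower, and not ranked at 1.0 kcal/mol or less apart; one definition serves both members: right-hand side less left-hand side, taken between the separate, relaxed molecules of the two sides.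

The reaction energies in the gas phase are -45.2 kcal/mol (the methoxycarbonyl member) and -44.1 kcal/mol (the (methoxycarbonyl)methyl member): the methoxycarbonyl member is lower in reaction energy by 1.1 kcal/mol.

The methoxycarbonyl member's reaction energy in a conductor-like polarizable continuum model of acetonitrile amounts to -44.9 kcal/mol, the (methoxycarbonyl)methyl member's to -43.4 kcal/mol; the two differ by 1.5 kcal/mol, with the methoxycarbonyl member the lower.

The difference, the (methoxycarbonyl)methyl member's reaction energy less the methoxycarbonyl member's, is what a formal exchange would cost or give: the (methoxycarbonyl)methyl member's reaction forwards together with the methoxycarbonyl member's backwards.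

On going from the gas phase to the conductor-like model of acetonitrile the reaction energy of the methoxycarbonyl member shifts by +0.3 kcal/mol, the one of the (methoxycarbonyl)methyl member by +0.7 kcal/mol: the difference goes from +1.1 kcal/mol to +1.5 kcal/mol, a change of 0.4 kcal/mol.

From 203 reactions of this class 297 pairs were formed and counted: the median shift of a reaction energy is 0.6 kcal/mol in size, the median change of a difference 0.4 kcal/mol; eight in ten differences change by 0.9 kcal/mol or less; for the 148 pairs that can be ranked in the gas phase, the ranking in the conductor-like model of acetonitrile is the same in 124, reversed in none and too close to call in 24; this pair was itself counted.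

On a further pair from this class, no correction is applied: the difference in the gas phase is taken over in the conductor-like model of acetonitrile, and eight times out of ten that misses by 0.9 kcal/mol or less; the lower member stays the lower in 124 of 148 pairs that can be ranked; one reaction energy alone shifts by 0.6 kcal/mol in the median, more than the 0.4 kcal/mol of a difference but short of double; the counts compare one setting with the other and give no verdict on the continuum model.

The rule, applied to this pair, misses by 0.4 kcal/mol, within the 0.9 kcal/mol allowed; and the methoxycarbonyl member keeps the lower reaction energy from the gas phase to the conductor-like model of acetonitrile.

How often such an estimate holds was counted on some computed cases of the class; for further cases it may hold less often.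

On the same geometries the more reliable ωB97M-V/def2-TZVP gives gas-phase reaction energies of -54.7 kcal/mol for the methoxycarbonyl member and -52.0 kcal/mol for the (methoxycarbonyl)methyl member.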